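`CC(=O)[C:5]#[N+:4][N-:8]C.C[Si](C)(C)[C:1]#[CH:2]`

What happens in this step, atom by atom, and what can I carry from it to a further step?

Start with the ring of five atoms in which the bonds change: C5, N4, N8, C2 and C1. The reaction as drawn is `CC(=O)[C:5]#[N+:4][N-:8]C.C[Si](C)(C)[C:1]#[CH:2]>>CC(=O)[c:5]1[n:4][n:8](C)[cH:2][c:1]1[Si](C)(C)C`. As drawn, from left to right, this step is a 1,3-dipolar cycloaddition of a nitrile imine to an alkyne.

The left side holds two separate molecules. The nitrile imine is an open chain, with C5 joined to N4 by a triple bond and N4 joined to N8 by a single bond. N4 carries a formal positive charge and N8 a formal negative charge. An acetyl group stands on C5 and a methyl group on N8. The alkyne is terminal: C1 and C2 share a triple bond, C1 carries a trimethylsilyl group and C2 carries a hydrogen.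

The right side holds one neutral molecule, a pyrazole. Two bonds are new there. C5-C1 forms between the carbon with the acetyl group and the carbon with the trimethylsilyl group. N8-C2 forms between the nitrogen with the methyl group and the carbon with the hydrogen. No drawn link between two atoms is gone. C5-N4 and C1-C2, triple on the left, are double bonds in one drawing of the ring. The formal charges on N4 and N8 are absent on the right side.

A single level serves throughout, B3LYP-D3(BJ)/def2-SVP in the gas phase, for geometries and harmonic frequencies too; throughout this class two molecules become one; both reaction energies are taken between the separate, relaxed molecules of the two sides, the reactant side's energy being taken off the product side's; free energies are for ideal gases at 298.15 K, each species at 1 atm. This step's reaction energy is -112.4 kcal/mol in electronic energy and -92.4 kcal/mol in free energy: a correction of +20.0 kcal/mol. Two molecules end as one, so free motion has turned into vibration: the entropy term alone comes to +15.6 kcal/mol; beside the entropy term stands +4.4 kcal/mol of zero-point energy and thermal enthalpy. Class aside, over 22,021 computed steps in which two molecules become one, none larger than 28 non-hydrogen atoms, +18.1 kcal/mol is the median correction, and from +16.1 kcal/mol to +19.7 kcal/mol lie four in five; for a step whose class is not counted, that gives: electronic reaction energy plus 18.1 kcal/mol, margin 2.0 kcal/mol. That margin comes from the classes counted, most of them cycloadditions, and does not hold for every class: many steps that join two molecules add only about 15 kcal/mol. +20.0 kcal/mol is the median correction of 384 counted steps of this one class; four in five of them lie from +18.5 kcal/mol to +21.5 kcal/mol; this step's own correction lies inside that range. The reaction energy in free energy of a further step of this class is estimated by its electronic reaction energy plus 20.0 kcal/mol, the margin being 1.5 kcal/mol (how far that range reaches from its median); what the margin covers is the correction's spread, not the error of a reaction energy. For this step the count of molecules alone leads to -94.3 kcal/mol, the calculation to -92.4 kcal/mol: a gap of 1.9 kcal/mol, inside the count's margin of 2.0 kcal/mol. With the class's median, -112.4 kcal/mol plus 20.0 kcal/mol, the estimate for this step, -92.4 kcal/mol, meets the computed value to the tenth; of the two the class's rule lands nearer.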